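`C[BH-:3](C)[O+:9]=[CH:6]Cc1ccc(Cl)cc1`

Two methyl groups and one hydrogen, H3, sit on boron B3 in the reactant of `C[BH-:3](C)[O+:9]=[CH:6]Cc1ccc(Cl)cc1>>C[B:3](C)[O:9][CH2:6]Cc1ccc(Cl)cc1`, and the fourth bond at B3 runs to oxygen O9. As drawn, from left to right, this step is a hydride shift from boron to carbon in the Lewis adduct of a borane and a carbonyl compound.

One molecule stands on each side of the arrow, and B3, H3, C6 and O9 all belong to it. In the reactant `C[BH-:3](C)[O+:9]=[CH:6]Cc1ccc(Cl)cc1`, B3 is four-coordinate and carries the formal negative charge, while O9 carries the formal positive charge and is double-bonded to C6. C6 bears one hydrogen of its own and a methylene group, and that methylene group links it to a benzene ring with a chlorine atom in the para position. The reacting atoms make up the chain B3, O9, C6, with H3 attached at the boron end and the carbon C6 at the other end. No bond to the methyl groups, the methylene group or the benzene ring changes in the step.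

The H3-C6 bond forms and the B3-H3 bond breaks, and C6-O9 drops to a single bond. B3-O9 is drawn as a single bond on both sides of the arrow. The product `C[B:3](C)[O:9][CH2:6]Cc1ccc(Cl)cc1` bears neither formal charge: B3 is three-coordinate, with its two methyl groups and O9 as its neighbours, and C6 now bears two hydrogens, one of them the former H3, beside the methylene group.

The geometries come from B3LYP-D3(BJ)/def2-SVP; the barriers, electronic energies in the gas phase, count from the reactant at its lowest located minimum. 11.2 kcal/mol at B3LYP-D3(BJ)/def2-SVP, 10.5 kcal/mol at B3LYP-D3(BJ)/def2-TZVP: this step's barrier moves by -0.7 kcal/mol between the two. In its class, 120 steps computed alike, the same change comes to -0.8 kcal/mol in the median and to between -1.4 kcal/mol and -0.3 kcal/mol in eight of ten: this step lies inside that span. The barrier at B3LYP-D3(BJ)/def2-SVP with the class's median added came within 0.6 kcal/mol of the barrier at B3LYP-D3(BJ)/def2-TZVP in eight of ten or more of these steps: allow for as much on a next step of the class. This step's own sum, 10.4 kcal/mol, misses its barrier at B3LYP-D3(BJ)/def2-TZVP by 0.1 kcal/mol: within the allowance; taken as it is, the barrier at B3LYP-D3(BJ)/def2-SVP misses that at B3LYP-D3(BJ)/def2-TZVP by 0.7 kcal/mol; this step is one of the 120 steps counted.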